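`[CH:1]#[N+:3][NH-:7].CN(Cc1ccccc1)[C:4]#[N:9]`

Look at the ring of five atoms in which the bonds change, C1, N3, N7, C4 and N9, as they stand in this step: `[CH:1]#[N+:3][NH-:7].CN(Cc1ccccc1)[C:4]#[N:9]>>CN(Cc1ccccc1)[c:4]1[nH:7][n:3][cH:1][n:9]1`.

The step drawn here, read from left to right, is a 1,3-dipolar cycloaddition of a nitrile imine to a cyano group.

What do you have on the left? One molecule is `[CH:1]#[N+:3][NH-:7]`, a chain of three heavy atoms. At one end stands C1, carrying one hydrogen and joined by a triple bond to N3, which bears the positive charge. At the other end stands N7, carrying one hydrogen and the negative charge. The second molecule is `CN([C:4]#[N:9])Cc1ccccc1`, whose cyano group is C4 joined by a triple bond to N9. C4 is attached to an amine nitrogen that carries a methyl group and a benzyl group.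

And on the right? You find one neutral molecule, `CN(Cc1ccccc1)[c:4]1[n:9][cH:1][n:3][nH:7]1`, a triazole: a five-membered ring of three nitrogens and two carbons. Which bonds are new? There are two. C1-N9 forms, joining the carbon end of the chain to the cyano nitrogen. N7-C4 forms, joining the negatively charged nitrogen to the cyano carbon. What of the two triple bonds? When you draw the ring with alternating bonds, C1-N3 drops to a double bond, and N9-C4 drops to a double bond. The formal charges on N3 and N7 are gone.

The two reaction energies told here are taken between the separate, relaxed molecules of the two sides, as the product side's energy less the reactant side's; energies, geometries and harmonic frequencies alike come from B3LYP-D3(BJ)/def2-SVP, gas phase; in this class two molecules become one; each species counts as an ideal gas at 1 atm, 298.15 K.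

The correction of this step is +19.8 kcal/mol: its reaction energy is -87.0 kcal/mol in electronic energy and -67.2 kcal/mol in free energy.

+14.9 kcal/mol is the entropy term by itself: two freely moving molecules have become one, which trades translation and rotation for vibration; the rest of the correction, +4.9 kcal/mol, is zero-point energy and thermal enthalpy.

Leaving the class aside and counting all 22,021 computed steps in which two molecules become one, none larger than 28 non-hydrogen atoms, the median of the corrections is +18.1 kcal/mol and four in five fall between +16.1 kcal/mol and +19.7 kcal/mol; so a step of no known class is estimated by its electronic reaction energy plus 18.1 kcal/mol, with 2.0 kcal/mol as the margin. That margin comes from the classes counted, most of them cycloadditions, and does not hold for every class: many steps that join two molecules add only about 15 kcal/mol.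

For the 63 steps counted in this class alone the correction has a median of +19.5 kcal/mol and spans +18.5 kcal/mol to +20.3 kcal/mol in four cases of five; the step told here stands inside that range.

To estimate the reaction energy in free energy of a further step of this class, add 19.5 kcal/mol to its electronic reaction energy and allow 1.0 kcal/mol, that range's farthest reach from its median; such a margin covers the correction alone and says nothing of how accurate either reaction energy is.

For this step the coarser estimate is -68.9 kcal/mol, the computed value -67.2 kcal/mol: 1.7 kcal/mol away, inside the coarser rule's margin of 2.0 kcal/mol.

With the class's median instead, -87.0 kcal/mol plus 19.5 kcal/mol makes -67.5 kcal/mol, 0.3 kcal/mol away from the computed -67.2 kcal/mol, inside the class's margin of 1.0 kcal/mol; of the two the class's rule lands nearer.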